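`C[C:7](C/[N:1]=[CH:2]\C)=[C:6]=O`

What has to be made and broken at C2-C6, C7-N1, C7-C6 and C2-N1 in `C[C:7](C/[N:1]=[CH:2]\C)=[C:6]=O>>C[C:7]12C[N:1]1[CH:2](C)[C:6]2=O`?

In this step, as in every member of its class, a carbon-carbon bond forms, a carbon-nitrogen bond forms, a carbon-carbon double bond becomes a single bond and a carbon-nitrogen double bond becomes a single bond; the members are steps that start from one molecule, all from a public data set and recomputed here. Of a structure only the changing bonds, and which of them have an atom in common, decide on membership; 9 non-hydrogen atoms is the largest member's size.

Let us read the reactant along its chain. It is a single open-chain molecule that holds a ketene and an imine. The ketene carbon C6 carries the oxygen and is doubly bonded to C7. C7 carries a methyl group and a methylene carbon, and that methylene carbon is bonded to N1. N1 is doubly bonded to C2, which carries a methyl group and one hydrogen.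

Now the labels of the step. C2-C6 forms, joining the imine carbon to the ketene carbon. C7-N1 forms as well, and it links the nitrogen to the carbon on the far side of the methylene group. C7-C6 drops to a single bond, and C2-N1 drops to a single bond.

The product is bicyclic: a three-membered ring of C7, the methylene carbon and N1 shares the new C7-N1 bond with a four-membered ring of N1, C2, C6 and C7. In it C6 is a ketone carbon, C7 has four non-hydrogen neighbours, N1 has three single bonds, and C2 has two ring bonds, a methyl group and a hydrogen.

In this class one molecule passes through the saddle point; level, geometries and harmonic frequencies: B3LYP-D3(BJ)/def2-SVP, gas phase; both barriers count from the minimum at the reactant end of the path. The zero-point energy is the vibrational energy left at absolute zero; the saddle point's share less the starting point's is added to the electronic barrier. With zero-point energy the barrier of this step reads 36.2 kcal/mol, in electronic energy 36.3 kcal/mol: they differ by the correction, -0.1 kcal/mol. Over 77 counted steps of the class: a median correction of -1.9 kcal/mol, -2.8 kcal/mol to -0.5 kcal/mol for four in five; this step's correction lies over that range. The rule to carry over: electronic barrier less 1.9 kcal/mol gives the barrier with zero-point energy, within 1.4 kcal/mol for at least four in five counted steps. Checked on this step itself: 34.4 kcal/mol from the rule, 36.2 kcal/mol from the calculation, a distance of 1.8 kcal/mol, outside the margin.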